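How high is the barrier of this step, and how far apart do the two reacting carbons stand at the saddle point?

The step as drawn: `C1CN(c2[cH:2][c:8](C3(S(C)(=O)=O)CC3)nc(n2)-c2ccc(cc2)NC(=O)NC2CC2)[C@@H](C)CO1.[CH3:5]>>[C@H:2]1([CH3:5])[C:8](C2(S(=O)(=O)C)CC2)N=C(N=C1N1[C@@H](C)COCC1)c1ccc(cc1)NC(=O)NC1CC1`

In kind, the step is an attack of a small carbon radical at a ring carbon of a six-membered aromatic ring.

Which bonds change? One bond forms, C2-C5, between the carbon of the methyl radical and a ring carbon of the substrate. No bond is drawn as breaking. C2 carries a hydrogen in the reactant and keeps it in the product, where C2 has four neighbours. C2-C8 becomes a single bond, and the product is drawn with its unpaired electron on C8.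

What sits beside the reacting atoms? C8 bears a cyclopropane ring, and the attached carbon of that ring also carries the methylsulfonyl group. On the other side of C2 stands the ring carbon that bears the nitrogen of a methyl-substituted morpholine. The six-membered ring holds two nitrogens, and the carbon between them carries an aryl ring with a urea group.

How close does the methyl carbon stand to C2 in the transition structure? The transition state shows a C2-C5 length of 2.23 Å at the saddle point, and the product shows a C2-C5 distance of 1.54 Å at the product end.

What happens to the ring bond beside the new one? Here the reactant has C2-C8 measuring 1.37 Å in the path's first minimum, the transition state C2-C8 at 1.40 Å at the transition state and the product C2-C8 at 1.50 Å in the path's last minimum.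

That leaves the energy. For this step, the zero is the isolated molecules, with gas-phase electronic energy. The origin of the energies and coordinates is the neural network potential OrbMol v2. For the substrate and the methyl radical, the calculation gives a barrier of 4.1 kcal/mol. The barrier belongs to a single starting conformer.

Where does the step end? The product side comes with a -26.0 kcal/mol reaction energy, between the separated, relaxed molecules of the two sides. The potential approximates ωB97M-V in def2-TZVPD. The energy of the separated reactants was raised by four tenths of a kcal/mol, a correction fitted to DFT on similar steps.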